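`CC[CH:3]=[N+:5]=[N-:9].CCO[C:8]#[CH:2]>>CCO[C:8]1=[CH:2][C@H:3](CC)[N:5]=[N:9]1`

`CC[CH:3]=[N+:5]=[N-:9].CC(C)[C:8]#[CH:2]>>CC[C@H:3]1[N:5]=[N:9][C:8](C(C)C)=[CH:2]1`

One class holds both reactions shown: taken from left to right as drawn, either one is a 1,3-dipolar cycloaddition of a diazo compound to an alkyne.

Both reactions start from the same diazo compound, with an ethyl group on C3 and the chain C3, N5, N9 running out from it, and both take a terminal alkyne whose triple bond joins C8 to C2, with hydrogen on C2. The left-hand side is two separate molecules in each case. The reaction drawn first is the ethoxy member, the other the isopropyl member. The right-hand side is one molecule in each case, a five-membered ring made of C8, C2, C3, N5 and N9. It has two bonds that the left-hand side lacks: C3-C2 and N9-C8. No link between two atoms is gone: C3-N5 drops to a single bond, and C2-C8, triple on the left, is a double bond in the ring. The formal charges on N5 and N9 are gone on the right. The one group that is changed is the substituent on C8: an ethoxy group, attached through its oxygen, in the ethoxy member, and an isopropyl group, attached through its central carbon, in the isopropyl member. It sits on C8 on both sides, directly on an atom whose bonds change; in the ring, that carbon is bonded to N9 and doubly bonded to C2.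

One definition serves both members: right-hand side less left-hand side, taken between the separate, relaxed molecules of the two sides; gas phase and electronic energy are common to the four reaction energies; the four numbers rest on the structures optimised at B3LYP-D3(BJ)/def2-SVP; two reaction energies within 1.0 kcal/mol of each other are too close to call; otherwise the more negative one is named as the lower.

Taken at B3LYP-D3(BJ)/def2-SVP, the reaction energy is -65.6 kcal/mol in the ethoxy member's case and -57.7 kcal/mol in the isopropyl member's, so that the ethoxy member lies 7.9 kcal/mol lower.

The ethoxy member's reaction energy at ωB97M-V/def2-TZVP amounts to -67.9 kcal/mol, the isopropyl member's to -60.0 kcal/mol; the two differ by 7.9 kcal/mol, with the ethoxy member the lower.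

The difference, the isopropyl member's reaction energy less the ethoxy member's, is what a formal exchange would cost or give: the isopropyl member's reaction forwards together with the ethoxy member's backwards.

The ethoxy member's reaction energy shifts by -2.3 kcal/mol between B3LYP-D3(BJ)/def2-SVP and ωB97M-V/def2-TZVP; the isopropyl member's shifts by -2.3 kcal/mol: the difference stays at +7.9 kcal/mol, the same to the tenth.

For this class the count runs over 566 pairs, which draw on 491 reactions: a pair's difference changes by a median of 0.5 kcal/mol, against 2.5 kcal/mol for a reaction energy alone, both as sizes; in eight pairs out of ten the change is 1.4 kcal/mol or less; 448 pairs can be ranked at B3LYP-D3(BJ)/def2-SVP, and at ωB97M-V/def2-TZVP the ranking is unchanged in 405, reversed in 11 and lost, as too close, in 32; this pair was itself counted for the class.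

For one more pair from the class, take the difference as it stands at B3LYP-D3(BJ)/def2-SVP and use that value at ωB97M-V/def2-TZVP: eight pairs out of ten stay within 1.4 kcal/mol; the lower member stays the lower in 405 of 448 pairs that can be ranked; a difference changes by 0.5 kcal/mol in the median, a reaction energy on its own shifts by 2.5 kcal/mol: at least twice as much; the 1.4 kcal/mol reflects how the differences scatter, not how accurate either level is.

In this pair the difference is the same to the tenth at both settings, within the rule's 1.4 kcal/mol; the ethoxy member stays the lower member, at B3LYP-D3(BJ)/def2-SVP and at ωB97M-V/def2-TZVP.

How often such an estimate holds was counted on some computed cases of the class; for further cases it may hold less often.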